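The ring in which the bonds change has six atoms, and we draw it from this reaction: `c1ccc(-[c:3]2[cH:5][cH:9]o[cH:6]2)cc1.FC(F)C[CH:7]=[O:4]>>FC(F)C[C@@H:7]1[C@@H:9]2O[C@@H:6]([C:3](c3ccccc3)=[CH:5]2)[O:4]1`. Going round it, we pass C9, C5, C3, C6, O4 and C7. Four of these belong to the five-membered ring of `c1ccc(-[c:3]2[cH:5][cH:9]o[cH:6]2)cc1`, whose own ring oxygen stays outside our six and whose C3 bears the phenyl group. The remaining two, C7 and O4, are the aldehyde end of `[O:4]=[CH:7]CC(F)F`. Two bonds form, C9-C7 and C6-O4. C7-O4 drops to a single bond, C9-C5 and C3-C6 drop to single bonds, and C5-C3 rises to a double bond.

Now the one change. In the difluoromethyl member, that group hangs on the carbon bonded to C7. The aldehyde of the fluoro member, `[O:4]=[CH:7]CF`, has a fluorine on that same carbon, and everything else is alike. The change therefore sits next to a reacting atom: C7 takes on a new bond, and the group stands on its neighbour.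

What does this swap do to the barrier? Does C9-C7, the new bond at C7, look different at the saddle point? What about C6-O4, across the ring? And where does the step end?

We need energies now, and unless the sentence names something else, read every energy as electronic energy at ωB97M-V/def2-TZVP on geometries from B3LYP-D3(BJ)/def2-SVP in the gas phase and every barrier as measured from the separated molecules. In the calculation, going from the fluoro member to the difluoromethyl member raises the barrier in electronic energy above the separated molecules at ωB97M-V/def2-TZVP//B3LYP-D3(BJ)/def2-SVP in the gas phase by 3.2 kcal/mol, from 19.6 kcal/mol to 22.8 kcal/mol.

We turn to the two saddle points. The group stands beside C7. The bond to ask about next is C9-C7. The optimised structures have C9-C7 measuring 1.87 Å at the transition state of the fluoro member and C9-C7 measuring 1.90 Å at the transition state of the difluoromethyl member.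

For C6-O4 and the rest of the bond changes, by bond order is meant the Wiberg bond order in the IAO basis, at B3LYP-D3(BJ)/def2-SVP. Side by side, the two members are about the same in the C6-O4 distance, the mean share of their change in bond order that the two forming bonds have made and the synchronicity, all at the transition state. As for the place of the saddle point along the path, the transition state is central in both members.

Where does each path end? We draw the closed cage of `FC(F)C[C@H]1O[C@H]2O[C@@H]1C=C2c1ccccc1`, with its fluoro counterpart `FC[C@H]1O[C@H]2O[C@@H]1C=C2c1ccccc1` beside it. Comparing the two ends, the reaction energy in electronic energy between the separate, relaxed molecules of the two sides at ωB97M-V/def2-TZVP//B3LYP-D3(BJ)/def2-SVP in the gas phase for the fluoro member, -3.9 kcal/mol, and that for the difluoromethyl member, -3.3 kcal/mol, are about the same.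

One last question: how far does the effect hang on the method? Here the barrier in electronic energy above the separated molecules at B3LYP-D3(BJ)/def2-SVP in the gas phase for the fluoro member, 17.5 kcal/mol, is lower than that for the difluoromethyl member, 20.3 kcal/mol.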